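`CC(C)[N:9]=[N+:1]=[N-:6].FC(F)(F)C[C:5]#[CH:4]>>CC(C)[n:9]1[n:1][n:6][cH:4][c:5]1CC(F)(F)F`

`CC(C)[N:9]=[N+:1]=[N-:6].FC(F)C[C:5]#[CH:4]>>CC(C)[n:9]1[n:1][n:6][cH:4][c:5]1CC(F)F`

Read from left to right, both reactions drawn here are of one class: each is a 1,3-dipolar cycloaddition of an azide to an alkyne.

The trifluoromethyl member and the difluoromethyl member differ at a single place: one fluorine atom of the trifluoromethyl group is a hydrogen atom in the difluoromethyl group. The rest of the two drawings is identical. The azide in both is isopropyl azide, with the isopropyl group on N9, N1 as the central nitrogen and N6 as the terminal one. Each alkyne has a terminal carbon, C4, which carries a hydrogen atom and is triple-bonded to C5, which carries a methylene carbon. The changed group is bonded to that methylene carbon. It stands not on a reacting atom but on a neighbour of one: its carbon lies two bonds from C5, with the methylene carbon between them. In both members N9-C5 forms and N6-C4 forms, and the drawing shows no bond that breaks. C5-C4 and N1-N6 stay in place as bonds of the new ring. Each product is a triazole, a five-membered ring of three nitrogen atoms and two carbon atoms. In it the isopropyl group stands on N9, the fluorinated side chain on C5 and the hydrogen atom on C4, with N9 and C5 adjacent.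

Either member's barrier starts from the separated molecules; the energies at both levels rest on the geometries optimised at B3LYP-D3(BJ)/def2-SVP; the barriers are given in electronic energy, in the gas phase; no lower barrier is named where the two lie within 1.0 kcal/mol. At B3LYP-D3(BJ)/def2-SVP the calculation gives 13.3 kcal/mol for the trifluoromethyl member and 12.1 kcal/mol for the difluoromethyl member, a gap of 1.2 kcal/mol with the difluoromethyl member as the lower. The trifluoromethyl member's barrier stands at 17.3 kcal/mol and the difluoromethyl member's at 17.5 kcal/mol at B3LYP-D3(BJ)/def2-TZVP: 0.2 kcal/mol apart, and so too close to call. The trifluoromethyl member's barrier moves by +4.0 kcal/mol from B3LYP-D3(BJ)/def2-SVP to B3LYP-D3(BJ)/def2-TZVP, the difluoromethyl member's by +5.4 kcal/mol; the gap, the difluoromethyl member's barrier less the trifluoromethyl member's, goes from -1.2 kcal/mol to +0.2 kcal/mol: a move of 1.4 kcal/mol. Taking the counted pairs of the class together, 697 pairs of 504 reactions, a single barrier moves by a median of 3.9 kcal/mol, the gap of a pair by a median of 0.3 kcal/mol, signs left aside; eight of ten gaps stay within 0.7 kcal/mol; where the gap is called at B3LYP-D3(BJ)/def2-SVP, in 370 pairs, the order holds at B3LYP-D3(BJ)/def2-TZVP in 296, turns in 1 and is too close to call in 73; the class's count takes in this pair too. With a further pair of the class in view, the gap at B3LYP-D3(BJ)/def2-SVP carries over to B3LYP-D3(BJ)/def2-TZVP as it is, within 0.7 kcal/mol in eight cases of ten; the barriers themselves move at least twice as far: 3.9 kcal/mol in the median against 0.3 kcal/mol; the 0.7 kcal/mol comes from the spread of the gaps' moves and says nothing of the error of either level. Here the gap moves by 1.4 kcal/mol, which is beyond the allowance of 0.7 kcal/mol; the pair's order, called at B3LYP-D3(BJ)/def2-SVP, comes too close to call at B3LYP-D3(BJ)/def2-TZVP.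

How often such an estimate holds was counted on some computed cases of the class; for further cases it may hold less often.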